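The groups at the reacting atoms of this step can be read from the reaction as drawn: `[CH-:3]=[NH2+:7].CC(O)C(N)[CH3:5]>>CC(O)C(N)[CH2:5][CH2:3][NH2:7]`. Steps of two public data sets, computed anew, with the same pattern of forming, breaking and order-changing bonds between the same elements make up its class.

One molecule, `[CH-:3]=[NH2+:7]`, has two heavy atoms joined by a drawn double bond. C3 carries one hydrogen and a formal negative charge, and N7 carries two hydrogens and a formal positive charge. Nothing else sits on either atom. The other molecule, `[CH3:5]C(N)C(C)O`, is a chain of four carbons with an amino group and a hydroxyl group on its two inner carbons. C5 is a terminal methyl carbon, bonded to the carbon that carries the amino group, and H5 is one of its three hydrogens. The hydroxyl group stands on the neighbouring inner carbon, which also carries the second methyl group. Neither the amino nitrogen nor the hydroxyl oxygen of this molecule carries a label, and no bond to either of them changes.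

Four bonds change between the named atoms. Two bonds form, C3-H5 and C5-C3. One bond breaks, C5-H5. C3-N7 drops to a single bond. H5 leaves C5 for C3 and C5 becomes bonded to that same carbon, so C3 ends up between C5 and H5. At the saddle point, C3, C5 and H5 form a ring of three atoms, and C3-N7 lies outside that ring.

The product, `CC(O)C(N)[CH2:5][CH2:3][NH2:7]`, has a new two-carbon link to an amino group: C5 now bears two hydrogens and C3, while C3 bears two hydrogens and N7, and neither C3 nor N7 has a formal charge.

Counted from the separated molecules: electronic energies, gas phase, geometries from B3LYP-D3(BJ)/def2-SVP throughout. At B3LYP/def2-SVP this step's barrier is 44.2 kcal/mol, at B3LYP-D3(BJ)/def2-SVP 39.9 kcal/mol: a move by -4.3 kcal/mol. In its class, 48 steps computed alike, the same change comes to -4.5 kcal/mol in the median and to between -6.2 kcal/mol and -3.6 kcal/mol in eight of ten: this step lies inside that span. A next step of this class computed alike: its barrier at B3LYP/def2-SVP plus the class's median, give or take 1.7 kcal/mol, is what to expect at B3LYP-D3(BJ)/def2-SVP: it held in eight of ten or more of these steps. For this step the sum is 39.7 kcal/mol and the barrier at B3LYP-D3(BJ)/def2-SVP 39.9 kcal/mol: 0.2 kcal/mol apart, within the allowance; without the median added the miss is 4.3 kcal/mol; this step is itself among the 48 steps counted.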